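`COC[C@@]1(C)C[C@:6]2(C)[N:9]=[CH:5][C@H:1]1[N:2]=[N:8]2`

Two bonds have to break, C6-N8 and N2-C1, and none forms. The reactant `COC[C@@]1(C)C[C@:6]2(C)[N:9]=[CH:5][C@H:1]1[N:2]=[N:8]2` is a bicycle with C6 and C1 as its bridgeheads. Three bridges of two atoms each join them: N8 and N2, N9 and C5, and a methylene group with the quaternary carbon that carries a methyl and a methoxymethyl group. Every ring of the drawn reactant has six atoms. Breaking C6-N8 and N2-C1 takes out the bridge of the two nitrogens as dinitrogen. N8-N2, a double bond in the reactant, is the triple bond of that molecule. The remaining atoms rearrange their bonding in the same step: C6-N9 rises to a double bond, C1-C5 rises to a double bond, and C5-N9 drops to a single bond. The drawn product ring, `COC[C@]1(C)C=CN=C(C)C1`, also has six atoms.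

The saddle point of this step and the minima on both sides were optimised at B3LYP-D3(BJ)/def2-SVP; each other level is a single point on those geometries. How high is the saddle point, and how far does that number differ from level to level? What does the reaction energy come to at each of them? The discussion concerns these levels and this one saddle point. Unless something else is named, an energy here is an electronic energy at B3LYP-D3(BJ)/def2-SVP in the gas phase, and a barrier is counted from the reactant at its lowest located minimum.

Of the three other levels, the first changes the functional and keeps the basis set. Set against B3LYP-D3(BJ)/def2-SVP, PBE0-D3(BJ)/def2-SVP//B3LYP-D3(BJ)/def2-SVP raises the barrier, counted from the reactant at its lowest located minimum, by 3.7 kcal/mol, both in electronic energy in the gas phase. The second level brings a further functional and a further basis set. Set against B3LYP-D3(BJ)/def2-SVP, ωB97X-D/6-311+G(d,p)//B3LYP-D3(BJ)/def2-SVP raises the barrier, counted from the reactant at its lowest located minimum, by 4.0 kcal/mol, both in electronic energy in the gas phase. The third keeps that further functional and takes another basis set. Set against B3LYP-D3(BJ)/def2-SVP, ωB97X-D/def2-TZVP//B3LYP-D3(BJ)/def2-SVP raises the barrier, counted from the reactant at its lowest located minimum, by 3.7 kcal/mol, both in electronic energy in the gas phase. As for the height of the saddle point itself, on the geometries optimised at B3LYP-D3(BJ)/def2-SVP, the saddle point's and those of the minima on both sides, the barrier in electronic energy above the reactant at its lowest located minimum in the gas phase comes to 8.2 kcal/mol at B3LYP-D3(BJ)/def2-SVP, 11.9 kcal/mol at PBE0-D3(BJ)/def2-SVP, 12.2 kcal/mol at ωB97X-D/6-311+G(d,p) and 12.0 kcal/mol at ωB97X-D/def2-TZVP.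

Now the far end of the step, with the ring product and dinitrogen as separate molecules. The loss of dinitrogen from the bicycle has a reaction energy of -32.2 kcal/mol in electronic energy between the separate, relaxed molecules of the two sides at B3LYP-D3(BJ)/def2-SVP in the gas phase. The first single-point level gives a reaction energy of -24.4 kcal/mol in electronic energy between the separate, relaxed molecules of the two sides at PBE0-D3(BJ)/def2-SVP//B3LYP-D3(BJ)/def2-SVP in the gas phase. The second gives a reaction energy of -34.4 kcal/mol in electronic energy between the separate, relaxed molecules of the two sides at ωB97X-D/6-311+G(d,p)//B3LYP-D3(BJ)/def2-SVP in the gas phase. For the third, the calculation finds a reaction energy of -36.3 kcal/mol in electronic energy between the separate, relaxed molecules of the two sides at ωB97X-D/def2-TZVP//B3LYP-D3(BJ)/def2-SVP in the gas phase.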